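On the board we have `C/[N+:7]([O-:6])=[CH:3]/c1ccc(Cl)cc1.c1coc([C:4]#[CH:9])c1>>C[N:7]1[O:6][CH:9]=[C:4](c2ccco2)[C@@H:3]1c1ccc(Cl)cc1`. Look at what sits on the reacting atoms. C3 carries one hydrogen and a para-chlorophenyl ring, and it is joined to N7. N7 bears a methyl group and a formal positive charge, and O6 on it bears a formal negative charge. In the other molecule, C4 carries a furan ring and C9 is the terminal carbon with its hydrogen.

As drawn, from left to right, this step is a 1,3-dipolar cycloaddition of a nitrone to an alkyne.

C3-C4 forms and O6-C9 forms, so a ring of five atoms closes through C3, C4, C9, O6 and N7. C3-N7 drops to a single bond, and C4-C9 is drawn triple on the left and double on the right.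

What should the climb look like from these structures alone? The forecaster reasoned that the orbital match would be inverted in this orientation. It expected the alternative orientation to be the easier one. It thought the furan ring on C4 would raise the filled orbital of the alkyne and partly compensate. It reasoned that the para-chlorophenyl group on C3 would lower the empty orbital of the nitrone and help. The forecaster reasoned that two pi bonds would be traded for two new sigma bonds, and it expected energy to be released. It thought the lost conjugation of the nitrone with its aryl ring would temper that release.

Let us turn to the calculation. Here the level is ωB97M-V/def2-TZVP//B3LYP-D3(BJ)/def2-SVP in the gas phase, energies are told in electronic energy and a barrier is measured from the separated molecules, save where something else is named. The calculation gives a barrier of 12.2 kcal/mol at ωB97M-V/def2-TZVP//B3LYP-D3(BJ)/def2-SVP in the gas phase, in electronic energy, above the separated molecules. On the height of the climb: the blind forecast of 17.0 kcal/mol for the barrier in electronic energy above the separated molecules at ωB97M-V/def2-TZVP//B3LYP-D3(BJ)/def2-SVP in the gas phase turned out 4.8 kcal/mol too high.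

Our two partners can also sit side by side in a complex, and that minimum is a starting point of its own. From there we read a barrier of 19.7 kcal/mol at ωB97M-V/def2-TZVP//B3LYP-D3(BJ)/def2-SVP in the gas phase, in electronic energy, above the complex of the two partners. How far apart do the two zeros lie at the level of the geometries? Counted from the complex of the two partners the barrier in electronic energy at B3LYP-D3(BJ)/def2-SVP in the gas phase is 9.7 kcal/mol higher than counted from the separated molecules. The depth of the complex is no sharp number here: in a double-zeta basis close partners borrow each other's basis functions, and that lowers both the complex and the transition state by a few kcal/mol against the separated molecules.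

Now we keep the geometries and change the method. On the geometries optimised at B3LYP-D3(BJ)/def2-SVP, the saddle point's and those of the minima on both sides, the barrier in electronic energy above the separated molecules in the gas phase comes to 7.8 kcal/mol at B3LYP-D3(BJ)/def2-SVP, 12.1 kcal/mol at M06-2X/6-311+G(d,p), 6.5 kcal/mol at PBE0-D3(BJ)/def2-SVP, 11.4 kcal/mol at PBE0-D3(BJ)/def2-TZVP and 12.2 kcal/mol at ωB97M-V/def2-TZVP. We take the shifts one at a time. Set against B3LYP-D3(BJ)/def2-SVP, M06-2X/6-311+G(d,p)//B3LYP-D3(BJ)/def2-SVP raises the barrier, counted from the separated molecules, by 4.3 kcal/mol; both barriers are in electronic energy in the gas phase. Next, set against B3LYP-D3(BJ)/def2-SVP, PBE0-D3(BJ)/def2-SVP//B3LYP-D3(BJ)/def2-SVP lowers the barrier, counted from the separated molecules, by 1.3 kcal/mol; both barriers are in electronic energy in the gas phase. Then, set against B3LYP-D3(BJ)/def2-SVP, PBE0-D3(BJ)/def2-TZVP//B3LYP-D3(BJ)/def2-SVP raises the barrier, counted from the separated molecules, by 3.6 kcal/mol; both barriers are in electronic energy in the gas phase.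

Last comes the surrounding medium. At B3LYP-D3(BJ)/def2-SVP, in electronic energy, a conductor-like polarizable continuum model of acetonitrile in place of the gas phase raises the barrier, counted from the separated molecules, by 4.0 kcal/mol. Next, at B3LYP-D3(BJ)/def2-SVP, in electronic energy, the SMD (solvation model based on density) continuum model of acetonitrile in place of the gas phase raises the barrier, counted from the separated molecules, by 3.8 kcal/mol. We turn to the second solvent. At B3LYP-D3(BJ)/def2-SVP, in electronic energy, a conductor-like polarizable continuum model of toluene in place of the gas phase raises the barrier, counted from the separated molecules, by 2.2 kcal/mol. Then, at B3LYP-D3(BJ)/def2-SVP, in electronic energy, the SMD (solvation model based on density) continuum model of toluene in place of the gas phase raises the barrier, counted from the separated molecules, by 2.7 kcal/mol.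

Where does the step lead? It leads to the ring `CN1OC=C(c2ccco2)[C@@H]1c1ccc(Cl)cc1`. We find a reaction energy of -40.7 kcal/mol at ωB97M-V/def2-TZVP//B3LYP-D3(BJ)/def2-SVP in the gas phase, in electronic energy, between the minima at the two ends of the path. We also have a reaction energy of -35.9 kcal/mol at B3LYP-D3(BJ)/def2-SVP in the gas phase, in electronic energy, between the minima at the two ends of the path. The calculation adds a reaction energy of -49.4 kcal/mol at ωB97M-V/def2-TZVP//B3LYP-D3(BJ)/def2-SVP in the gas phase, in electronic energy, between the separate, relaxed molecules of the two sides. The blind forecast of -40.0 kcal/mol for the reaction energy in electronic energy between the separate, relaxed molecules of the two sides at ωB97M-V/def2-TZVP//B3LYP-D3(BJ)/def2-SVP in the gas phase turned out 9.4 kcal/mol too high.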